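The bonds to be made in `[CH2:4]=[N+:6]=[N-:3].c1coc([C:2]#[CH:5])n1>>c1coc([C:2]2=[CH:5][CH2:4][N:6]=[N:3]2)n1` are C4-C5 and N3-C2, and no bonded pair of atoms comes apart. As drawn, from left to right, this step is a 1,3-dipolar cycloaddition of a diazo compound to an alkyne. The carbon end of the diazo unit, C4, carries two hydrogens and is joined to the central nitrogen N6, which bears the positive formal charge; the terminal nitrogen N3 bears the negative one. In the alkyne, C5 carries a hydrogen and C2 carries the oxazole ring. Each new bond joins one end of the diazo unit to one end of the alkyne. C4 bonds to C5 and N3 bonds to C2, so a ring of five atoms closes in the product: C2, C5, C4, N6 and N3. C4-N6 drops to a single bond. C5-C2, drawn triple in the alkyne, stands double in the product. C4 is now a methylene group between C5 and N6, and both formal charges are gone from the drawing.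

The saddle point, where the reacting atoms form a ring of five atoms, and the minima on both sides were optimised at B3LYP-D3(BJ)/def2-SVP; every other level named below is a single point on those geometries. How high is the barrier at each level? Which way does each shift go, and by how much? What becomes of the reaction energy? The level is B3LYP-D3(BJ)/def2-SVP in the gas phase, the energies are given in electronic energy and a barrier is counted from the separated molecules, unless something else is named.

The shifts come ahead of the barriers themselves. Begin with ωB97M-V/def2-TZVP. Set against B3LYP-D3(BJ)/def2-SVP, ωB97M-V/def2-TZVP//B3LYP-D3(BJ)/def2-SVP raises the barrier, counted from the separated molecules, by 3.6 kcal/mol; both barriers are in electronic energy in the gas phase. The next level is ωB97X-D/6-311+G(d,p). Set against B3LYP-D3(BJ)/def2-SVP, ωB97X-D/6-311+G(d,p)//B3LYP-D3(BJ)/def2-SVP raises the barrier, counted from the separated molecules, by 3.5 kcal/mol; both barriers are in electronic energy in the gas phase. Now the barriers themselves, with the geometry's own level at the head of the series and PBE0-D3(BJ)/def2-SVP directly behind it. On the geometries optimised at B3LYP-D3(BJ)/def2-SVP, the saddle point's and those of the minima on both sides, the barrier in electronic energy above the separated molecules in the gas phase comes to 10.7 kcal/mol at B3LYP-D3(BJ)/def2-SVP, 9.7 kcal/mol at PBE0-D3(BJ)/def2-SVP, 14.3 kcal/mol at ωB97M-V/def2-TZVP and 14.2 kcal/mol at ωB97X-D/6-311+G(d,p).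

The reaction energies set the two separated reactants, `C=[N+]=[N-]` and `C#Cc1ncco1`, against the ring `C1=C(c2ncco2)N=NC1`. The calculation assigns the step a reaction energy of -57.3 kcal/mol at B3LYP-D3(BJ)/def2-SVP in the gas phase, in electronic energy, between the separate, relaxed molecules of the two sides. Next stands a reaction energy of -66.7 kcal/mol at PBE0-D3(BJ)/def2-SVP//B3LYP-D3(BJ)/def2-SVP in the gas phase, in electronic energy, between the separate, relaxed molecules of the two sides. Then comes a reaction energy of -59.9 kcal/mol at ωB97M-V/def2-TZVP//B3LYP-D3(BJ)/def2-SVP in the gas phase, in electronic energy, between the separate, relaxed molecules of the two sides. The series closes with a reaction energy of -60.4 kcal/mol at ωB97X-D/6-311+G(d,p)//B3LYP-D3(BJ)/def2-SVP in the gas phase, in electronic energy, between the separate, relaxed molecules of the two sides.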